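How does this selenium-bearing ring come apart, and how high is the barrier to it?

Let us begin with what the drawing tells you about the reacting atoms of `C[Se][C@@H:8]1[O:7][O:9][O:5][CH2:3]1`. C8 carries a methylselanyl group, that is, a methyl group on selenium, along with one hydrogen, and it is bonded to O7 and to C3. C3 is a methylene carbon with two hydrogens, and it is bonded to O5 and to C8. Between O7 and O5 stands O9, the middle oxygen of a chain of three. The molecule is a five-membered ring of two adjacent carbons and three adjacent oxygens, and C8 is its one stereocentre as drawn. Now look at the whole step: `C[Se][C@@H:8]1[O:7][O:9][O:5][CH2:3]1>>[O:5]=[CH2:3].C[Se]/[CH:8]=[O+:7]\[O-:9]`.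

The step drawn here, read from left to right, is a cycloreversion of a primary ozonide to a carbonyl oxide and a carbonyl compound.

Two ring bonds break, C8-C3 and O9-O5, and the ring opens into two separate molecules. One product holds C3 and O5: O5-C3 rises to a double bond, and with its two hydrogens on C3 this is formaldehyde, `C=O`. The other product holds C8, O7 and O9: C8-O7 rises to a double bond, and O7 now bears a formal positive charge. O9, still attached to O7, is a terminal oxygen with a formal negative charge. C8 still carries its hydrogen and the methylselanyl group, and this is the carbonyl oxide `C[Se]/[CH:8]=[O+:7]\[O-:9]`. The stereocentre at C8 is gone in this product. Selenium stays bonded to C8 and to its methyl carbon on both sides of the arrow.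

In this class one molecule passes through the saddle point; level, geometries and harmonic frequencies: B3LYP-D3(BJ)/def2-SVP, gas phase; both barriers count from the reactant at its lowest located minimum. Added here is the change in zero-point energy, the energy that a molecule's vibrations keep even at absolute zero. 19.2 kcal/mol in electronic energy, 17.0 kcal/mol with zero-point energy: a correction of -2.2 kcal/mol. Four in five of 32 counted reactions of the class show a correction from -2.3 kcal/mol to -1.8 kcal/mol, median -2.0 kcal/mol. What to try on a further reaction of the class: take off 2.0 kcal/mol, allow a margin of 0.3 kcal/mol; at least four cases in five stayed inside that. What the median correction gives here, 17.2 kcal/mol, misses the computed 17.0 kcal/mol by 0.2 kcal/mol: inside the margin.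

How often such an estimate holds was counted on some computed cases of the class; for further cases it may hold less often.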